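`COC(=O)c1cc[c:4](-[c:3]2[n:5][o:1][c:7](=O)[o:9]2)cc1>>COC(=O)c1cc[c:4]([N:5]=[C:3]=[O:9])cc1.O=[C:7]=[O:1]`

`O=[c:7]1[o:1][n:5][c:3](-[c:4]2ccccn2)[o:9]1>>O=[C:7]=[O:1].c1cc[c:4]([N:5]=[C:3]=[O:9])nc1`

One class holds both reactions shown: taken from left to right as drawn, either one is a loss of carbon dioxide from a dioxazolone to an isocyanate (the Lossen type).

Both left-hand sides carry the same five-membered dioxazolone ring, and both right-hand sides hold carbon dioxide beside an isocyanate. On the left, the ring runs C3, N5, O1, C7, O9 and back to C3, with a carbonyl oxygen outside the ring on C7, and a six-membered ring hangs on C3 through its carbon C4. On the right stand two molecules: carbon dioxide, made of C7, O1 and that carbonyl oxygen, and the isocyanate, with the chain N5, C3, O9 on C4. In both reactions, C4-C3, N5-O1 and C7-O9 break. C4-N5 forms as the new bond. C3-O9 rises to a double bond, and O1-C7 rises to a double bond. The one thing changed is the six-membered ring. In the 4-(methoxycarbonyl)phenyl member it is a benzene ring carrying the ester group on the ring carbon three bonds away from C4, further off from the atoms whose bonds change. In the 2-pyridyl member it is a pyridine ring whose nitrogen is bonded directly to C4, next to such an atom. This ring sits on C3 on the left and on N5 on the right, and its carbon C4 is itself one of the atoms whose bonds change.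

The reaction energies compared come from the single level B3LYP-D3(BJ)/def2-SVP, for the gas phase; one definition serves both members: right-hand side less left-hand side, taken between the separate, relaxed molecules of the two sides; the four numbers rest on the structures optimised at B3LYP-D3(BJ)/def2-SVP, on which the harmonic frequencies are computed at the same level; lower means further towards the negative; at 1.0 kcal/mol or less apart, two reaction energies are too close to call; the conditions behind a free energy are an ideal gas at 1 atm for each molecule, and 298.15 K; two product molecules have more free motion than the one reactant had, and only the free energy counts that gain of entropy.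

The 4-(methoxycarbonyl)phenyl member has a reaction energy of -42.1 kcal/mol in electronic energy, the 2-pyridyl member one of -47.1 kcal/mol: the 2-pyridyl member is lower in reaction energy by 5.0 kcal/mol.

In free energy, -56.1 kcal/mol is computed as the reaction energy of the 4-(methoxycarbonyl)phenyl member, -60.8 kcal/mol as that of the 2-pyridyl member; the two differ by 4.7 kcal/mol, with the 2-pyridyl member the lower.

The difference, the 2-pyridyl member's reaction energy less the 4-(methoxycarbonyl)phenyl member's, is itself a reaction energy: that of a formal exchange, the 2-pyridyl member's reaction run forwards and the 4-(methoxycarbonyl)phenyl member's run backwards.

The shifts from electronic energy to free energy are -14.0 kcal/mol (the 4-(methoxycarbonyl)phenyl member) and -13.7 kcal/mol (the 2-pyridyl member); with its sign, the difference is -5.0 kcal/mol before and -4.7 kcal/mol after the change, 0.3 kcal/mol apart.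

For 269 pairs from 190 reactions of the class, signs aside, the median is 14.1 kcal/mol for a reaction energy's shift and 0.3 kcal/mol for a difference's change, and 0.6 kcal/mol bounds the change in eight pairs out of ten; a lower member is named in electronic energy in 104 pairs; in free energy that member stays lower in 93, gives way in none, and the call is too close in 11; this pair was itself counted.

For one more pair from the class, the difference in electronic energy is kept as the estimate in free energy, with 0.6 kcal/mol either way covering eight cases out of ten; the ranking is kept in 93 of 104 ranked pairs; the 0.3 kcal/mol of a difference compares with 14.1 kcal/mol for a reaction energy on its own: at least double; what is measured is the change of the kind of energy, not the error of the harmonic treatment.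

Carried over unchanged, this pair's difference would be off by 0.3 kcal/mol, within the 0.6 kcal/mol allowed; in electronic energy as in free energy, the lower reaction energy belongs to the 2-pyridyl member.

How often such an estimate holds was counted on some computed cases of the class; for further cases it may hold less often.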